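`Fc1cc(F)cc([CH2:7][OH:6])c1.C[C:5](C(F)(F)F)=[O:3]>>Fc1cc(F)cc([CH:7]=[O:6])c1.C[C@@H:5](C(F)(F)F)[OH:3]`

`Brc1ccc([CH2:7][OH:6])cc1.C[C:5](C(F)(F)F)=[O:3]>>Brc1ccc([CH:7]=[O:6])cc1.C[C@@H:5](C(F)(F)F)[OH:3]`

Each of the two reactions drawn here, read from left to right, is an uncatalysed transfer of two hydrogens from an alcohol to a carbonyl group.

The one change between the two structures is the halogen pattern on the aromatic ring attached to C7. The 3,5-difluorophenyl member has a fluorine at each of the two meta positions of that ring, counted from the ring carbon bonded to C7. The 4-bromophenyl member has a single bromine at the para position. None of these halogens stands on a reacting atom or on an atom next to one: the ring carbon bonded to C7 is the neighbour, and the halogens lie further off, out on the ring.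

Each member starts from a benzyl alcohol, in which C7 is a methylene carbon carrying the ring and the hydroxyl oxygen O6, with H6 on O6 and H7 as one of the two hydrogens on C7. The partner is the same in both: trifluoroacetone, a ketone whose carbonyl carbon C5 is double-bonded to O3 and carries a methyl group and a trifluoromethyl group. H7-C7 and O6-H6 break; H7-C5 and H6-O3 form. C7-O6 rises to a double bond, and C5-O3 drops to a single bond. The benzyl alcohol becomes an aromatic aldehyde with C7 as its carbonyl carbon. The ketone becomes a secondary alcohol, with the former H7 on C5 and the former H6 on O3, drawn as one enantiomer.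

Both members' barriers are counted from the separated molecules; gaps of 1.0 kcal/mol or less are left uncalled; all barriers here are electronic energies in the gas phase; no structure is optimised anew for either level: the geometries are those of B3LYP-D3(BJ)/def2-SVP.

The barriers at B3LYP-D3(BJ)/def2-SVP are 15.4 kcal/mol for the 3,5-difluorophenyl member and 14.3 kcal/mol for the 4-bromophenyl member, a gap of 1.1 kcal/mol with the 4-bromophenyl member as the lower.

At ωB97M-V/def2-TZVP the barrier is 25.7 kcal/mol for the 3,5-difluorophenyl member and 24.7 kcal/mol for the 4-bromophenyl member: the two lie 1.0 kcal/mol apart, too close to call.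

The 3,5-difluorophenyl member's barrier moves by +10.3 kcal/mol from B3LYP-D3(BJ)/def2-SVP to ωB97M-V/def2-TZVP, the 4-bromophenyl member's by +10.4 kcal/mol: the gap (the 4-bromophenyl member's barrier less the 3,5-difluorophenyl member's) goes from -1.1 kcal/mol to -1.0 kcal/mol and so moves by 0.1 kcal/mol.

Across 250 counted pairs of 226 reactions in this class, a gap moves by 0.4 kcal/mol in the median where a barrier moves by 9.1 kcal/mol (sizes alone), and by 0.8 kcal/mol or less in eight pairs of ten; where the gap is called at B3LYP-D3(BJ)/def2-SVP, in 136 pairs, the order holds at ωB97M-V/def2-TZVP in 101, turns in none and is too close to call in 35; this pair is among those counted.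

Should a further pair of this class come up, the gap at ωB97M-V/def2-TZVP is usually found within 0.8 kcal/mol of the gap at B3LYP-D3(BJ)/def2-SVP; the barriers themselves move at least twice as far: 9.1 kcal/mol in the median against 0.4 kcal/mol; these numbers are on the change of level alone, not on how true either level is.

Here the gap moves by 0.1 kcal/mol, which is within the allowance of 0.8 kcal/mol; the 4-bromophenyl member has the lower barrier at B3LYP-D3(BJ)/def2-SVP; at ωB97M-V/def2-TZVP the two are too close to call.

How often such an estimate holds was counted on some computed cases of the class; for further cases it may hold less often.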